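Take the bonds that have to be made and broken, and read them straight off the reaction as drawn: `C[C:8]1=[CH:2]C[CH:4]=[CH:7]1.COC(=O)C[CH:6]=[O:5]>>COC(=O)C[C@H:6]1[C@H:4]2C[C@H:2]([C:8](C)=[CH:7]2)[O:5]1`. Which bonds are new? C4-C6 forms and C2-O5 forms, so two new bonds join the two molecules. And what happens to the bonds already there? C4-C7 drops to a single bond, C8-C2 drops to a single bond, and C6-O5 drops to a single bond. C7-C8 rises to a double bond.

Now look at where these atoms sit. In the five-membered ring, C2 and C4 are the two ends of the carbon chain C2, C8, C7, C4, and the methyl group stands on C8. In the other molecule, C6 carries the methylene that leads to the ester group, and O5 is its carbonyl oxygen. The step drawn here, read from left to right, is a hetero-Diels-Alder reaction of a diene with a heterodienophile.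

The calculation locates a saddle point at which the reacting atoms form a ring of six atoms, with an exo shape. That saddle point and the minima on both sides were optimised at B3LYP-D3(BJ)/def2-SVP, and each other level you meet here is a single point on those geometries. Two questions are open. How high is the barrier at each level? And how far apart do the levels put it?

The level is B3LYP-D3(BJ)/def2-SVP in the gas phase, the energies are given in electronic energy and a barrier is counted from the separated molecules, unless something else is named. The level of the optimisation itself gives a barrier that comes to 16.1 kcal/mol above the separated molecules, in electronic energy at B3LYP-D3(BJ)/def2-SVP in the gas phase. What does the next level say? On those structures, the calculation yields a barrier that comes to 21.1 kcal/mol above the separated molecules, in electronic energy at M06-2X/def2-TZVP//B3LYP-D3(BJ)/def2-SVP in the gas phase. And the third? Its single point returns a barrier that comes to 16.2 kcal/mol above the separated molecules, in electronic energy at PBE0-D3(BJ)/def2-TZVP//B3LYP-D3(BJ)/def2-SVP in the gas phase.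

Now the reaction energies, which compare the two ends of the step. The level of the optimisation gives a reaction energy that comes to -12.3 kcal/mol between the separate, relaxed molecules of the two sides, in electronic energy at B3LYP-D3(BJ)/def2-SVP in the gas phase. The next single point yields a reaction energy that comes to -13.4 kcal/mol between the separate, relaxed molecules of the two sides, in electronic energy at M06-2X/def2-TZVP//B3LYP-D3(BJ)/def2-SVP in the gas phase. The third returns a reaction energy that comes to -15.9 kcal/mol between the separate, relaxed molecules of the two sides, in electronic energy at PBE0-D3(BJ)/def2-TZVP//B3LYP-D3(BJ)/def2-SVP in the gas phase.

Back to the barrier, and to your second question: what separates each single point from the level of the optimisation? From B3LYP-D3(BJ)/def2-SVP to M06-2X/def2-TZVP//B3LYP-D3(BJ)/def2-SVP the barrier, counted from the separated molecules, rises by 5.0 kcal/mol; both barriers are in electronic energy in the gas phase. And for the remaining level? From B3LYP-D3(BJ)/def2-SVP to PBE0-D3(BJ)/def2-TZVP//B3LYP-D3(BJ)/def2-SVP the barrier, counted from the separated molecules, moves by 0.1 kcal/mol: the two values count as about the same; both barriers are in electronic energy in the gas phase.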